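`C[CH:8]=[C:7]=O.Clc1ccccc1[CH:3]=[O:6]>>C[C@@H:8]1[C:7](=O)[O:6][C@@H:3]1c1ccccc1Cl`

`O=[C:7]=[CH:8]F.Clc1ccccc1[CH:3]=[O:6]>>O=[C:7]1[C@H:8](F)[C@H:3](c2ccccc2Cl)[O:6]1`

The two reactions drawn here belong to one class: read from left to right, each is a [2+2] cycloaddition of a ketene with a carbonyl compound to a beta-lactone.

The two structures differ at one position: the group on C8 of the ketene is a methyl group in the methyl member and a fluorine atom in the fluoro member. Everything else in the two reactants is common to both. In each ketene, C8 is doubly bonded to C7, and C7 is doubly bonded to an oxygen; C8 carries the varied group and one hydrogen. The partner in both reactions is ortho-chlorobenzaldehyde, whose aldehyde carbon C3 is doubly bonded to O6 and attached to a benzene ring, with the chlorine on the ring carbon next to that attachment. In both members two bonds form, C8-C3 and C7-O6, and no bond is drawn as breaking. C8-C7 drops to a single bond, and C3-O6 drops to a single bond. The varied group stands directly on a reacting atom: C8 is one end of the new C8-C3 bond. Each product is a beta-lactone, with a four-membered ring of three carbons and one oxygen. In that ring, C7 keeps its outer oxygen as a carbonyl group, C8 bears the methyl group or the fluorine atom, and C3 bears the chlorophenyl ring.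

Both levels are asked on one set of geometries, optimised at B3LYP-D3(BJ)/def2-SVP; two barriers that lie 1.0 kcal/mol or less apart count as too close to call; a barrier means, for both members, the height above the separated molecules; electronic energy and the gas phase hold for every barrier here.

The methyl member's barrier stands at 23.7 kcal/mol and the fluoro member's at 12.3 kcal/mol at B3LYP/def2-SVP, a gap of 11.4 kcal/mol with the fluoro member as the lower.

At B3LYP-D3(BJ)/def2-SVP one finds a barrier of 17.1 kcal/mol for the methyl member and of 6.5 kcal/mol for the fluoro member; between the two lies a gap of 10.6 kcal/mol, the fluoro member being the lower.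

Between B3LYP/def2-SVP and B3LYP-D3(BJ)/def2-SVP the two barriers move by -6.6 kcal/mol (the methyl member) and -5.8 kcal/mol (the fluoro member); the gap between the two, counted as the fluoro member's barrier less the methyl member's, changes from -11.4 kcal/mol to -10.6 kcal/mol, by 0.8 kcal/mol.

Across 461 counted pairs of 357 reactions in this class, a single barrier moves by a median of 5.6 kcal/mol, the gap of a pair by a median of 0.7 kcal/mol, signs left aside; eight of ten gaps keep within 1.4 kcal/mol; of the 356 pairs whose gap is called at B3LYP/def2-SVP, the order is kept at B3LYP-D3(BJ)/def2-SVP by 318, turned round by 1 and too close to call for 37; this pair is among those counted.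

If a further pair of this class is in question, what the gap is at B3LYP/def2-SVP serves as the estimate at B3LYP-D3(BJ)/def2-SVP, and 1.4 kcal/mol is what eight of ten keep within; against a gap's 0.7 kcal/mol, a barrier's own median move is 5.6 kcal/mol: twice as much or more; these numbers are on the change of level alone, not on how true either level is.

The gap of this pair moves by 0.8 kcal/mol, which lies within the 1.4 kcal/mol of eight in ten; and the order stands: the lower barrier is the fluoro member's at B3LYP/def2-SVP and at B3LYP-D3(BJ)/def2-SVP.

How often such an estimate holds was counted on some computed cases of the class; for further cases it may hold less often.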